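In `CC(=O)[N-:1]/[N+:8](C)=[N:9]/C.C/[CH:5]=[CH:6]/OC(F)(F)F>>CC(=O)[N:1]1[N:8](C)[N:9](C)[C@@H:6](OC(F)(F)F)[C@@H:5]1C`, the drawing places an acetyl group on N1, a methyl group on N8 and a methyl group on N9, while the alkene carries a methyl group on C5 and a trifluoromethoxy group, bound through its oxygen, on C6. As drawn, from left to right, this step is a 1,3-dipolar cycloaddition of an azimine to an alkene. The azimine `C/[N:9]=[N+:8](\C)[N-:1]C(C)=O` is an open chain of three nitrogen atoms. Its end atom N1 carries the formal negative charge, its middle atom N8 carries the formal positive charge, and a double bond joins N8 to N9, the other end atom. The alkene `C/[CH:5]=[CH:6]/OC(F)(F)F` has one hydrogen on each of its two carbons, C5 and C6, and is drawn with the methyl group and the oxygen on opposite sides of the double bond. The reacting atoms are the two end atoms of the chain and the two alkene carbons. Two bonds form: N9-C6 at the oxygen-bearing carbon, and N1-C5 at the methyl-bearing carbon. N9-N8 drops to a single bond, and C6-C5 drops to a single bond. In the product `CC(=O)[N:1]1[C@@H:5](C)[C@H:6](OC(F)(F)F)[N:9](C)[N:8]1C`, a five-membered ring of three nitrogen atoms and two carbon atoms is new, N1 and N9 each carry three single bonds, N1 and N8 bear no formal charge, and C5 and C6 are stereocentres, each now bearing a nitrogen. In this class two molecules meet at the saddle point; level, geometries and harmonic frequencies: B3LYP-D3(BJ)/def2-SVP; ideal gases, 298.15 K, 1 atm each; barriers count from the separated molecules. This step's numbers are for its endo transition state. Endo and exo go by the alkene's methyl group here, and not by its ether group. To reach a free energy of activation the electronic barrier is corrected for zero-point energy, for thermal enthalpy and, through minus the temperature times its change, for entropy. This step has an electronic barrier of 8.7 kcal/mol; in free energy it stands at 25.3 kcal/mol: a correction of +16.6 kcal/mol. +15.8 kcal/mol is the entropy term by itself: where two molecules moved and turned freely, one unit does so at the saddle point, and the rest has become vibration. Over 198 counted steps of the class: a median correction of +15.4 kcal/mol, +14.1 kcal/mol to +16.4 kcal/mol for four in five; this step's correction lies over that range. Adding 15.4 kcal/mol to the electronic barrier of each of these steps gave the one in free energy to within 1.3 kcal/mol in at least four cases in five: the margin to keep. 8.7 kcal/mol plus 15.4 kcal/mol makes 24.1 kcal/mol; computed: 25.3 kcal/mol; the gap, 1.2 kcal/mol, lies inside the margin; the margin is the longer of that range's two sides from the median, so a step beyond the end nearer the median can still lie inside it. With the geometries unchanged, a better level, ωB97M-V/def2-TZVP, gives this step an electronic barrier of 16.9 kcal/mol.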